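How close can someone come to this transition state from the drawn structures alone?

Let us begin with what the forecaster had in front of it. It saw the structures, the bonds that change, the level and the medium, and it saw no number of the calculation. You can stand in the same place, so take the drawing first: `Fc1ccc([N:4]=[N+:3]=[N-:5])cc1.c1csc([C:7]#[CH:1])c1>>Fc1ccc(-[n:4]2[n:3][n:5][cH:1][c:7]2-c2cccs2)cc1`. The step drawn here, read from left to right, is a 1,3-dipolar cycloaddition of an azide to an alkyne. Partner A is `[N-:5]=[N+:3]=[N:4]c1ccc(F)cc1`, which bears N3, N4 and N5, and partner B is `[CH:1]#[C:7]c1cccs1`, which bears C1 and C7. N4 bears the fluorophenyl ring, C7 bears the thiophene ring, and C1 bears a hydrogen. Two bonds form, N4-C7 and N5-C1. The product holds a five-membered ring with three nitrogens in a row.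

Now follow the forecaster's reasoning from those structures. The forecaster reasoned that the fluorophenyl group would make N4 a weaker nucleophile and leave N5 as the reactive end of the azide. It reasoned that the thiophene ring would conjugate with the triple bond and temper C7. The forecaster expected C1 to be the exposed end of the alkyne. The forecaster concluded that N5-C1 would be clearly shorter than N4-C7 at the transition state, with both still beyond normal bond lengths. The forecaster judged the alkyne unactivated and the azide only modestly activated, and it expected the two aryl groups side by side to add to the barrier. The forecaster pictured long forming bonds in a geometry that had already bent both partners, and it concluded that the transition state would be central.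

Now we can turn to the calculation, and two conventions come with it. Unless the sentence names something else, read every energy as electronic energy at ωB97M-V/def2-TZVP on geometries from B3LYP-D3(BJ)/def2-SVP in the gas phase and every barrier as measured from the separated molecules. Bond orders are Wiberg bond orders in the IAO basis and charges are IAO charges, at B3LYP-D3(BJ)/def2-SVP.

The path has a single stage, and the saddle point on it has a single imaginary frequency of 424i cm-1. That structure shows N4-C7 measuring 2.34 Å at the transition state. The forecast of 2.34 Å for N4-C7 was exactly right, which counts as a hit. Across the ring being closed stands N5-C1 measuring 2.05 Å. For that contact, the forecast of 2.16 Å for N5-C1 was 0.11 Å too long, which counts as a hit.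

Next come the energies. Over the whole step, the calculation has a -70.9 kcal/mol reaction energy between the separate, relaxed molecules of the two sides, in electronic energy at ωB97M-V/def2-TZVP//B3LYP-D3(BJ)/def2-SVP in the gas phase. The climb to the saddle point can be divided between the bending of each partner and their attraction. The 19.8 kcal/mol of electronic energy to distort partner A, the 7.6 kcal/mol of electronic energy to distort partner B and the electronic interaction energy of -15.4 kcal/mol between them add up to the barrier of 12.0 kcal/mol in electronic energy above the separated molecules at B3LYP-D3(BJ)/def2-SVP in the gas phase. With the energies of our convention, the step has a barrier that comes to 18.9 kcal/mol above the separated molecules, in electronic energy at ωB97M-V/def2-TZVP//B3LYP-D3(BJ)/def2-SVP in the gas phase. The blind forecast of 25.5 kcal/mol for the barrier in electronic energy above the separated molecules at ωB97M-V/def2-TZVP//B3LYP-D3(BJ)/def2-SVP in the gas phase was 6.6 kcal/mol too high.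

The last question is how far the bonds have come at the saddle point. The optimised structure carries an N4-C7 bond order of 0.20 at the transition state and an N5-C1 bond order of 0.36. Inside the partners stand an N3-N5 bond order of 2.08 and a C7-C1 bond order of 2.45. N4-C7 has covered 16% of the way to its product bond order, and N5-C1 has covered 27% of the way to its product bond order. On average the two forming bonds stand at 22% of their change in bond order. The blind forecast that the transition state would be central does not hold: the saddle point is early.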